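At the reactant end of the path the two molecules are separate, and every bond stands as drawn. The whole step, with its reacting atoms labelled, is `[CH:8]#[N+:3][CH2-:5].COC[C:4]1=[CH:7]CCC1>>COC[C@:4]12CCC[C@H:7]1[CH2:5][N:3]=[CH:8]2`.

As drawn, from left to right, this step is a 1,3-dipolar cycloaddition of a nitrile ylide to an alkene.

The nitrile ylide `[CH:8]#[N+:3][CH2-:5]` is a chain of three heavy atoms. C8 carries one hydrogen and is triply bonded to N3, the atom with the positive charge. N3 is bonded on its other side to C5, a methylene end that carries the negative charge. The alkene `COC[C:4]1=[CH:7]CCC1` is a ring of five carbons with a methoxymethyl group on it. That group stands on C4, which has no hydrogen of its own, and the double bond runs from C4 to C7, which has one.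

Now the bonds. Two bonds form, C8-C4 and C5-C7, and these join the ends of the ylide chain to the two alkene carbons. C4-C7 drops to a single bond. The product `COC[C@@:4]12[CH:8]=[N:3][CH2:5][C@@H:7]1CCC2` has two rings of five atoms sharing one bond. In it C4 is bonded to four carbons, C7 carries one hydrogen, and N3 is doubly bonded to C8. The drawing leaves the path itself open.

Here the level is B3LYP-D3(BJ)/def2-SVP in the gas phase, energies are told in electronic energy and a barrier is measured from the complex of the two partners, save where something else is named. The bond orders are of Wiberg's kind, in the IAO basis. The atoms to watch are C8 facing C4, and C5 facing C7. At 26% of the stretch of the path in which the bonds change, the electronic energy at B3LYP-D3(BJ)/def2-SVP in the gas phase is 9.8 kcal/mol above the complex of the two partners, with C8-C4 at 2.50 Å (bond order 0.17), C5-C7 at 2.52 Å (0.18).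

Where does the transition state lie? 32% of the stretch of the path in which the bonds change lies before the transition state. The calculation gives a 10.2 kcal/mol barrier in electronic energy above the complex of the two partners at B3LYP-D3(BJ)/def2-SVP in the gas phase. Beside it stands a 12.0 kcal/mol barrier in electronic energy above the complex of the two partners at ωB97M-V/def2-TZVP//B3LYP-D3(BJ)/def2-SVP in the gas phase.

How far have C8-C4 and C5-C7 come at that saddle point? The two forming bonds have made 24% of their change in bond order at the transition state, on average: by that measure (under 40% early, over 60% late) it is early; where it lies on the way, in per cent of the stretch, is another measure.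

Do C5-C7 and C8-C4 change together or one after the other? Along the path C5-C7 and C8-C4 change together. Along the path the bonds change in one stage.

And how do the two bonds stand against each other at the transition state? At the transition state, C5-C7 and C8-C4 are about equally far along.

The same four atoms, C8 and C4, C5 and C7, are worth a look again at the far edge of the stretch. At 100% of the stretch of the path in which the bonds change, the electronic energy at B3LYP-D3(BJ)/def2-SVP in the gas phase is 52.2 kcal/mol below the complex of the two partners, with C8-C4 at 1.69 Å (bond order 0.91), C5-C7 at 1.68 Å (0.94).

From the point at 100% of that stretch the energy has 12.0 kcal/mol yet to fall to the minimum at the product end of the path. The step has a -64.2 kcal/mol reaction energy in electronic energy between the minima at the two ends of the path at B3LYP-D3(BJ)/def2-SVP in the gas phase. This step's reaction energy is better taken from ωB97M-V/def2-TZVP, which on the same geometries gives -71.2 kcal/mol.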